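`CC1(C2CC2)C[C:7](=[O+:5][O-:2])C1`

The reactant holds a four-membered carbocycle. One ring position is a quaternary carbon bearing a methyl group and a cyclopropyl group. Directly across the ring from it stands C7, whose two ring neighbours are methylene groups. C7 also carries a chain of two oxygens: O5 is double-bonded to C7 and bears the formal positive charge, and the terminal O2 bears the formal negative charge. The step is drawn as `CC1(C2CC2)C[C:7](=[O+:5][O-:2])C1>>CC1(C2CC2)C[C:7]2(C1)[O:5][O:2]2`.

The step drawn here, read from left to right, is a closure of a carbonyl oxide to a dioxirane.

Comparing the two drawings, C7-O2 forms and C7-O5 drops to a single bond. The oxygen-oxygen link stays in place. The product keeps its four-membered carbocycle and gains a three-membered ring of one carbon and two oxygens, and the two rings share one carbon.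

How high is the saddle point between these two structures? From where is that height counted, and does the number stay put when the level of theory changes? Where does the step end in energy?

Each of these answers needs a stated convention. The setting, unless another is named: electronic energy, ωB97M-V/def2-TZVP//B3LYP-D3(BJ)/def2-SVP, the gas phase, with a barrier measured from the reactant at its lowest located minimum. For the climb from `CC1(C2CC2)CC(=[O+][O-])C1` to the saddle point, the calculation gives a barrier of 17.8 kcal/mol in electronic energy above the reactant at its lowest located minimum at ωB97M-V/def2-TZVP//B3LYP-D3(BJ)/def2-SVP in the gas phase.

What is the zero of that count? One molecule enters the step. The path has a minimum at its reactant end, a starting point of its own. Here the calculation finds a barrier of 17.8 kcal/mol in electronic energy above the minimum at the reactant end of the path at ωB97M-V/def2-TZVP//B3LYP-D3(BJ)/def2-SVP in the gas phase.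

What happens when the structures stay as they are and the method of calculating the energy changes? With the saddle point and the minima on both sides kept as optimised at B3LYP-D3(BJ)/def2-SVP, the barrier in electronic energy above the reactant at its lowest located minimum in the gas phase comes to 20.4 kcal/mol at B3LYP-D3(BJ)/def2-SVP, 18.7 kcal/mol at B3LYP/6-31G(d), 19.2 kcal/mol at B3LYP-D3(BJ)/def2-TZVP, 20.0 kcal/mol at ωB97X-D/6-311+G(d,p) and 17.8 kcal/mol at ωB97M-V/def2-TZVP.

How far does each value lie from the value at the level of the geometries? Take the levels in turn. To begin with, from B3LYP-D3(BJ)/def2-SVP to B3LYP/6-31G(d)//B3LYP-D3(BJ)/def2-SVP the barrier, counted from the reactant at its lowest located minimum, falls by 1.7 kcal/mol; both barriers are in electronic energy in the gas phase. Next, from B3LYP-D3(BJ)/def2-SVP to B3LYP-D3(BJ)/def2-TZVP//B3LYP-D3(BJ)/def2-SVP the barrier, counted from the reactant at its lowest located minimum, falls by 1.2 kcal/mol; both barriers are in electronic energy in the gas phase. Last, from B3LYP-D3(BJ)/def2-SVP to ωB97X-D/6-311+G(d,p)//B3LYP-D3(BJ)/def2-SVP the barrier, counted from the reactant at its lowest located minimum, moves by 0.4 kcal/mol: the two values count as about the same; both barriers are in electronic energy in the gas phase.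

Where does the step lead once the three-membered ring is closed? The path shows a reaction energy that comes to -21.2 kcal/mol in electronic energy between the minima at the two ends of the path at B3LYP-D3(BJ)/def2-SVP in the gas phase. The same path has a reaction energy that comes to -25.4 kcal/mol in electronic energy between the minima at the two ends of the path at ωB97M-V/def2-TZVP//B3LYP-D3(BJ)/def2-SVP in the gas phase.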